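Student: Which bonds have to be made and broken in `CCC(=O)[N-:7][N+:6](C)=[CH2:3].c1csc([C:2]#[CH:4])c1>>CCC(=O)[N:7]1[N:6](C)[CH2:3][C:2](c2cccs2)=[CH:4]1`, and what can this one step tell me about a further step of its kind?

Tutor: Two bonds have to be made, C3-C2 and N7-C4, and C3-N6 drops to a single bond and C2-C4 drops to a double bond. As drawn, from left to right, this step is a 1,3-dipolar cycloaddition of an azomethine imine to an alkyne.

Take the left side, and begin with the azomethine imine, a chain of three atoms: C3, N6 and N7. C3 is a methylene end, joined by a double bond to N6. N6 carries the formal positive charge and a methyl group. N7 carries the formal negative charge and a propanoyl group, whose carbonyl carbon is bonded directly to N7.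

The alkyne beside it is a thiophene with an ethynyl group on the ring carbon next to sulfur. C2 is the alkyne carbon bonded to that thiophene ring, and C4 is the far end of the triple bond, carrying one hydrogen.

On the right stands one neutral molecule, with no formal charges left. It contains a new five-membered ring made of two neighbouring nitrogen atoms and three carbon atoms. The ring runs N7, N6, C3, C2, C4 and back to N7. The thiophene-bearing carbon C2 is now bonded to the methylene carbon C3, and the hydrogen-bearing carbon C4 is bonded to N7, which places the new double bond between C2 and C4.

A reaction energy is the difference between the separate, relaxed molecules of the two sides; the geometries come from B3LYP-D3(BJ)/def2-SVP and stay the same at both levels; electronic energies in the gas phase are used throughout. From B3LYP-D3(BJ)/def2-SVP to ωB97M-V/def2-TZVP this step's reaction energy goes from -66.0 kcal/mol to -64.2 kcal/mol: the reaction energy shifts by +1.8 kcal/mol. Within the class, over 137 counted steps, the median shift is +1.7 kcal/mol, with eight of ten between +0.7 kcal/mol and +2.8 kcal/mol; this step is among those counted and lies inside that span. For a further step of this class, its reaction energy at B3LYP-D3(BJ)/def2-SVP plus 1.7 kcal/mol stands for the one at ωB97M-V/def2-TZVP, with a margin of 1.1 kcal/mol, as far as that span reaches from the median; the margin tells how well the one level can stand in for the other in this class, not how accurate either is. This step by the rule: -66.0 kcal/mol plus 1.7 kcal/mol comes to -64.3 kcal/mol, where ωB97M-V/def2-TZVP gives -64.2 kcal/mol; the two values lie 0.1 kcal/mol apart, inside the margin.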